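In `C[C:6](=[S:9])[O:3][c:7]1cccc(-c2ccccc2)c1>>C[C:6]([S:9][c:7]1cccc(-c2ccccc2)c1)=[O:3]`, C7 is a ring carbon that carries O3, and the same ring bears a phenyl group in the meta position to C7. O3 is bonded to C6, and C6 also carries a methyl group and a double bond to S9. On the right of the arrow, S9 sits on C7, and C6 keeps its methyl group.

The C7-S9 bond forms and the C7-O3 bond breaks. O3-C6 rises to a double bond, and C6-S9 drops to a single bond.

As drawn, from left to right, this step is a 1,3 shift of an aryl group from oxygen to sulfur in O-aryl thiono compounds.

How high is the saddle point between these two structures? And what becomes of that height when the kind of energy or the starting point of the count changes?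

In what comes next, energies are given in electronic energy at ωB97M-V/def2-TZVP//B3LYP-D3(BJ)/def2-SVP in the gas phase and a barrier is counted from the reactant at its lowest located minimum, unless something else is named. For the bare climb from the reactant, the calculation arrives at a 43.8 kcal/mol barrier at ωB97M-V/def2-TZVP//B3LYP-D3(BJ)/def2-SVP in the gas phase, in electronic energy, above the reactant at its lowest located minimum.

Where does zero-point energy place it? The answer is a 42.0 kcal/mol barrier at ωB97M-V/def2-TZVP//B3LYP-D3(BJ)/def2-SVP in the gas phase, in electronic energy with zero-point energy, above the reactant at its lowest located minimum. Next in line, the enthalpy comes with a 42.0 kcal/mol barrier at ωB97M-V/def2-TZVP//B3LYP-D3(BJ)/def2-SVP in the gas phase, in enthalpy, above the reactant at its lowest located minimum. At B3LYP-D3(BJ)/def2-SVP in the gas phase, enthalpy in place of electronic energy lowers the barrier, counted from the reactant at its lowest located minimum, by 1.8 kcal/mol.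

What about free energy? The free energy of activation is the free energy of the transition state minus that of the reactant, the quantity on which the rate constant of a step depends exponentially. With harmonic modes, the computed value is a 41.8 kcal/mol barrier at ωB97M-V/def2-TZVP//B3LYP-D3(BJ)/def2-SVP in the gas phase, in free energy (harmonic, 1 atm), above the reactant at its lowest located minimum. At B3LYP-D3(BJ)/def2-SVP in the gas phase, free energy (harmonic, 1 atm) in place of electronic energy lowers the barrier, counted from the reactant at its lowest located minimum, by 2.0 kcal/mol.

How do the low modes enter? Handled after Grimme, they lead to a 41.9 kcal/mol barrier at ωB97M-V/def2-TZVP//B3LYP-D3(BJ)/def2-SVP in the gas phase, in free energy (low modes after Grimme, 1 atm), above the reactant at its lowest located minimum.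

And the standard state? A change of standard state brings a 41.8 kcal/mol barrier at ωB97M-V/def2-TZVP//B3LYP-D3(BJ)/def2-SVP in the gas phase, in free energy (harmonic, 1 M), above the reactant at its lowest located minimum. With the Grimme treatment as well, the saddle point stands at a 41.9 kcal/mol barrier at ωB97M-V/def2-TZVP//B3LYP-D3(BJ)/def2-SVP in the gas phase, in free energy (low modes after Grimme, 1 M), above the reactant at its lowest located minimum.

From where is the count made? One molecule goes in, and the path opens at a minimum of its own. The count from that zero gives a 43.8 kcal/mol barrier at ωB97M-V/def2-TZVP//B3LYP-D3(BJ)/def2-SVP in the gas phase, in electronic energy, above the minimum at the reactant end of the path.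

Where does the step lead? The step has a reaction energy of -11.8 kcal/mol at ωB97M-V/def2-TZVP//B3LYP-D3(BJ)/def2-SVP in the gas phase, in electronic energy, between the minima at the two ends of the path. The step shows a reaction energy of -10.5 kcal/mol at B3LYP-D3(BJ)/def2-SVP in the gas phase, in electronic energy, between the minima at the two ends of the path.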